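Can you walk me through `C[C:6]1=[CH:5][C@H:1](c2ccccc2)[S:7](=O)(=O)[CH2:9]1>>C[C:6](/[CH:5]=[CH:1]/c1ccccc1)=[CH2:9].O=[S:7]=O` and tell me how high its barrier is?

Start with the bonds. C1-S7 breaks and C9-S7 breaks, and these are the two bonds that tie the sulfur to the carbon skeleton. C1-C5 rises to a double bond. C6-C9 rises to a double bond. C5-C6 drops to a single bond. Notice what is missing from that list: no two atoms that were apart become bonded, because every carbon-carbon link of the product is already there in the reactant, and what changes along that chain is the bond order.

Now read the reactant, `C[C:6]1=[CH:5][C@H:1](c2ccccc2)[S:7](=O)(=O)[CH2:9]1`, atom by atom. It is a five-membered ring of four carbons and one sulfur. Going round, S7 is bonded to C1, C1 to C5, C5 to C6 by the double bond, C6 to C9, and C9 back to S7. C1 carries the phenyl group and one hydrogen, and it is a stereocentre. C5 carries one hydrogen, C6 carries the methyl group, and C9 is a methylene group. S7 carries two oxygens.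

Next do the bookkeeping on the carbons. C1 and C9 each give up their bond to S7, and each takes a share in a new double bond, C1 with C5 and C9 with C6. The old ring double bond between C5 and C6 ends up as the single bond in the middle of the diene `[CH2:9]=[C:6](C)/[CH:5]=[CH:1]/c1ccccc1`. In that diene the phenyl group stands on C1, the methyl group on C6, and C9 is the methylene end. As drawn, the double bond between C1 and C5 is trans, with the phenyl group and C6 on opposite sides, and the stereocentre at C1 is gone. S7 leaves with both its oxygens as `O=S=O`. The phenyl ring and the methyl group come through untouched.

So how high is the pass between the ring and these two fragments?

No structure was relaxed in a solvent: each number there rests on single points at the gas-phase geometries and is set against the gas phase; energies are electronic, at B3LYP-D3(BJ)/def2-SVP, the barrier counted from the minimum at the reactant end of the path; 0.5 kcal/mol or less counts as about the same.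

For this extrusion of sulfur dioxide from the ring, the calculation gives a barrier of 16.1 kcal/mol in the gas phase.

In the conductor-like model acetonitrile raises the barrier by 0.4 kcal/mol and toluene raises it by 0.3 kcal/mol: both count as about the same as in the gas phase.

In SMD acetonitrile raises the barrier by 0.3 kcal/mol and toluene leaves it unchanged to the tenth of a kcal/mol: both count as about the same as in the gas phase.

Which of the two continuum models is used, the conductor-like one or SMD, moves the barrier by no more than 0.5 kcal/mol for either solvent.

Charges are IAO charges.

The labelled atoms are, as drawn, the ring carbons C1, C5, C6 and C9 and the sulfur S7: C1-S7 and C9-S7 break, C1-C5 and C6-C9 rise to double bonds, and C5-C6 drops to a single bond.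

The labelled atoms bear 0.57 e less charge, whatever its sign, at the transition state than at the reactant end of the path.

In every 100 steps computed alike whose labelled atoms bear over 0.10 e less charge, signs aside, at the transition state, acetonitrile in the conductor-like model lowers the barrier in 31, raises it in 33 and leaves it about the same in 36: this step belongs to the 36 with about the same barrier; in SMD acetonitrile leaves this step's barrier about the same. B3LYP-D3(BJ)/def2-SVP puts this step's gas-phase barrier too low: on the same geometries ωB97M-V/def2-TZVP gives 29.9 kcal/mol.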